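`FC(F)(F)[C:9]#[N+:4][S-:7].c1coc([CH:8]=[O:1])n1`

Two molecules are drawn on the left. In the first, C9 carries a trifluoromethyl group and stands in a triple bond to N4, which bears a formal positive charge. N4 is bonded to S7, which bears a formal negative charge. The second molecule is an aldehyde: C8 carries one hydrogen, a double bond to O1, and a five-membered ring that holds one oxygen and one nitrogen. That ring is attached through its carbon between those two ring atoms, and the drawing leaves it unchanged. The whole change as drawn is `FC(F)(F)[C:9]#[N+:4][S-:7].c1coc([CH:8]=[O:1])n1>>FC(F)(F)[C:9]1=[N:4][S:7][C@@H:8](c2ncco2)[O:1]1`. The step drawn here, read from left to right, is a 1,3-dipolar cycloaddition of a nitrile sulfide to a carbonyl group.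

Reading the two sides against each other, C9-O1 forms and S7-C8 forms. These two new bonds tie the ends of the chain C9, N4, S7 to the two atoms of the carbonyl group. The structure on the right holds a new five-membered ring made of two carbons, one nitrogen, one sulfur and one oxygen. O1-C8 drops to a single bond. C9-N4, drawn triple on the left, is drawn double on the right. The formal charges on N4 and S7 are gone on the right, the trifluoromethyl group stays on C9, and the hydrogen and the ring stay on C8.

What follows is electronic energy at B3LYP-D3(BJ)/def2-SVP in the gas phase, with each barrier counted from the complex of the two partners, wherever nothing else is named. By bond order is meant the Wiberg bond order in the IAO basis. The atoms to watch on the path are C9 and O1 on one side of the new ring, S7 and C8 on the other. Look at C9-O1 and S7-C8: once 26% of the stretch of the path in which the bonds change lies behind, the electronic energy at B3LYP-D3(BJ)/def2-SVP in the gas phase has come to 7.6 kcal/mol above the complex of the two partners; C9-O1 measures 2.09 Å (bond order 0.17), S7-C8 measures 2.85 Å (0.17).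

Where does the transition state lie? The transition state is reached at 38% of the stretch of the path in which the bonds change.

How high is the transition state? The calculation finds a barrier that comes to 8.8 kcal/mol in electronic energy above the complex of the two partners at B3LYP-D3(BJ)/def2-SVP in the gas phase. Beside it stands a barrier that comes to 9.7 kcal/mol in electronic energy above the complex of the two partners at ωB97M-V/def2-TZVP//B3LYP-D3(BJ)/def2-SVP in the gas phase.

And how far have the bond changes come at the transition state? Judged by how far the bond changes have come at the transition state, 30% on average (under 40% early, over 60% late), the transition state is early; the per cent of the stretch says where it lies on the way, which is another measure.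

For the step as a whole, the path runs in one stage. The bonds to look at are again C9-O1 and S7-C8: once 99% of the stretch of the path in which the bonds change lies behind, the electronic energy at B3LYP-D3(BJ)/def2-SVP in the gas phase has come to 23.3 kcal/mol below the complex of the two partners; C9-O1 measures 1.37 Å (bond order 1.02), S7-C8 measures 2.04 Å (0.84).

The path goes on beyond the point at 99% of that stretch: the energy there is still 4.4 kcal/mol above the minimum at the product end of the path. For the step as drawn, the calculation gives a reaction energy that comes to -27.7 kcal/mol in electronic energy between the minima at the two ends of the path at B3LYP-D3(BJ)/def2-SVP in the gas phase. B3LYP-D3(BJ)/def2-SVP puts this step's reaction energy too high: on the same geometries ωB97M-V/def2-TZVP gives -40.1 kcal/mol.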